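`CC[N:9](/[CH:2]=[N:3]/C1CCC1)[C:7](C)=O`

Look at the drawing before you touch any energy. N9 carries an ethyl group and an acyl group, whose carbon C7 bears a methyl group and a carbonyl oxygen. N9 is also joined to C2, a carbon with one hydrogen, and C2 is double-bonded to N3. And what sits on N3? A cyclobutyl group, a four-membered carbon ring. Now write the step out: `CC[N:9](/[CH:2]=[N:3]/C1CCC1)[C:7](C)=O>>CC/[N:9]=[CH:2]/[N:3](C1CCC1)[C:7](C)=O`.

As drawn, from left to right, this step is a 1,3-shift of an acyl group between the two nitrogens of an amidine.

What has to change? C7-N3 forms and C7-N9 breaks. N9-C2 rises to a double bond, and C2-N3 drops to a single bond. The ethyl group stays on N9 and the cyclobutyl group stays on N3.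

So what do you want to ask? How high is the saddle point of this step above the reactant? What reaction energy comes with it? And how far does each number differ from one level to another?

The saddle point and the minima on both sides were optimised at B3LYP-D3(BJ)/def2-SVP in the gas phase. Every other level in this lecture is a single point on those structures. The level is B3LYP-D3(BJ)/def2-SVP in the gas phase, the energies are given in electronic energy and a barrier is counted from the reactant at its lowest located minimum, unless something else is named.

Where do you start? With the level of the geometry itself, where the calculation gives a barrier of 40.4 kcal/mol above the reactant at its lowest located minimum, in electronic energy at B3LYP-D3(BJ)/def2-SVP in the gas phase. The step comes with a reaction energy that comes to 2.8 kcal/mol between the reactant and the product, each at its lowest located minimum, in electronic energy at B3LYP-D3(BJ)/def2-SVP in the gas phase.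

Now take the dispersion term away from that level. What do you have then? You have a barrier of 40.8 kcal/mol above the reactant at its lowest located minimum, in electronic energy at B3LYP/def2-SVP//B3LYP-D3(BJ)/def2-SVP in the gas phase. Beside it stands a reaction energy that comes to 3.5 kcal/mol between the reactant and the product, each at its lowest located minimum, in electronic energy at B3LYP/def2-SVP//B3LYP-D3(BJ)/def2-SVP in the gas phase. At B3LYP-D3(BJ)/def2-SVP, in electronic energy, the D3(BJ) dispersion term moves the barrier, counted from the reactant at its lowest located minimum, by 0.4 kcal/mol: the two values count as about the same.

Put the dispersion term back and change the basis set. The same saddle point now comes out with a barrier of 40.9 kcal/mol above the reactant at its lowest located minimum, in electronic energy at B3LYP-D3(BJ)/6-31G(d)//B3LYP-D3(BJ)/def2-SVP in the gas phase. The step carries a reaction energy that comes to 2.7 kcal/mol between the reactant and the product, each at its lowest located minimum, in electronic energy at B3LYP-D3(BJ)/6-31G(d)//B3LYP-D3(BJ)/def2-SVP in the gas phase. Set against B3LYP-D3(BJ)/def2-SVP, B3LYP-D3(BJ)/6-31G(d)//B3LYP-D3(BJ)/def2-SVP moves the barrier, counted from the reactant at its lowest located minimum, by 0.5 kcal/mol: the two values count as about the same; both barriers are in electronic energy in the gas phase.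

What about M06-2X/6-31G(d)? Here you read a barrier of 43.7 kcal/mol above the reactant at its lowest located minimum, in electronic energy at M06-2X/6-31G(d)//B3LYP-D3(BJ)/def2-SVP in the gas phase. With it goes a reaction energy that comes to 3.5 kcal/mol between the reactant and the product, each at its lowest located minimum, in electronic energy at M06-2X/6-31G(d)//B3LYP-D3(BJ)/def2-SVP in the gas phase. Set against B3LYP-D3(BJ)/def2-SVP, M06-2X/6-31G(d)//B3LYP-D3(BJ)/def2-SVP raises the barrier, counted from the reactant at its lowest located minimum, by 3.3 kcal/mol; both barriers are in electronic energy in the gas phase.

Keep that name and take the next basis set, and you arrive at a barrier of 42.6 kcal/mol above the reactant at its lowest located minimum, in electronic energy at M06-2X/6-311+G(d,p)//B3LYP-D3(BJ)/def2-SVP in the gas phase. The step then has a reaction energy that comes to 3.8 kcal/mol between the reactant and the product, each at its lowest located minimum, in electronic energy at M06-2X/6-311+G(d,p)//B3LYP-D3(BJ)/def2-SVP in the gas phase. Set against B3LYP-D3(BJ)/def2-SVP, M06-2X/6-311+G(d,p)//B3LYP-D3(BJ)/def2-SVP raises the barrier, counted from the reactant at its lowest located minimum, by 2.2 kcal/mol; both barriers are in electronic energy in the gas phase.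

One level remains. For the saddle point you get a barrier of 40.4 kcal/mol above the reactant at its lowest located minimum, in electronic energy at ωB97X-D/def2-SVP//B3LYP-D3(BJ)/def2-SVP in the gas phase. The step comes out with a reaction energy that comes to 3.2 kcal/mol between the reactant and the product, each at its lowest located minimum, in electronic energy at ωB97X-D/def2-SVP//B3LYP-D3(BJ)/def2-SVP in the gas phase. Set against B3LYP-D3(BJ)/def2-SVP, ωB97X-D/def2-SVP//B3LYP-D3(BJ)/def2-SVP moves the barrier, counted from the reactant at its lowest located minimum, by 0.0 kcal/mol: the two values count as about the same; both barriers are in electronic energy in the gas phase.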